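`[Pd+:4]([c:5]1csc2c1cccc2CN(C/C=C/C#CC(C)(C)C)C)(<-[P:2](C(C)C)(C(C)C)C(C)C)<-[OH:3][B-:6](O)([c:1]1ccc(F)cc1)O`

Two aryl groups share this step: the benzothienyl group is bonded to Pd4 through C5, and the fluorophenyl group is bonded to B6 through C1.

`[Pd+:4]([c:5]1csc2c1cccc2CN(C/C=C/C#CC(C)(C)C)C)(<-[P:2](C(C)C)(C(C)C)C(C)C)<-[OH:3][B-:6](O)([c:1]1ccc(F)cc1)O>>[Pd:4](<-[OH:3][B:6](O)O)(<-[P:2](C(C)C)(C(C)C)C(C)C)([c:5]1c2cccc(c2sc1)CN(C/C=C/C#CC(C)(C)C)C)[c:1]1ccc(F)cc1`

B6 carries C1, O3 and two hydroxyl groups and bears the negative charge, while Pd4 bears the positive charge and holds P2 and O3 through dative bonds. What happens here is the transmetalation of an aryl boronate to palladium. P2 belongs to triisopropylphosphine. The structures and energies were produced by OrbMol v2, a neural network potential. C1 already touches Pd4 at the start, though the drawing shows no bond between the two. In the end form, boric acid stays on Pd4 through O3. The bond Pd4-C1 is completed, and C1-B6 is lost.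

The forecaster, working from the drawing alone, took palladium as a cationic square-planar centre with the thienyl carbon C5 opposite O3 and the phosphine P2 opposite C1, which already leaned on the metal through its pi face. That made the ring of Pd4, O3, B6 and C1 preorganised, with no ligand needing to leave, and the step read as an electrophilic attack of the cationic metal on the ipso carbon. The forecaster pictured the fluoroaryl ring tilting until C1 bridged boron and palladium, while B6 moved from tetrahedral towards trigonal on its way to neutral boric acid that stayed on through O3. Boric acid was judged a weaker donor than the borate, so the oxygen contact with palladium was thought to stretch a little. The strong donor P2 opposite C1 was taken to weaken the forming bond, which pointed to a fairly late saddle with a still long palladium-carbon contact. The para fluorine was given only a minor damping effect on the nucleophilicity of the ring. A strongly electrophilic metal and charge neutralisation within the complex in the gas phase argued for a modest barrier, while the tension of the small ring and the bulky isopropyl groups kept it from being trivial.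

The calculation then ran this one step from start to end. Barriers count from the starting minimum, in gas-phase electronic energy. The step has to clear a 10.1 kcal/mol barrier. The path started from one starting conformer. The end lies at -0.9 kcal/mol against the start, which counts as level. For the barrier the forecast stood at 12.0 kcal/mol, 1.9 kcal/mol too high.

Pd4-C1 runs from 2.33 Å in the starting form to 2.15 Å at the top of the barrier and to 2.04 Å in the final form. The forecast of 2.27 Å for the forming bond at the saddle point turned out 0.12 Å too long. C1-B6 moves from 1.66 Å in the starting form to 2.01 Å at the top of the barrier. On the breaking bond at the transition state the forecaster gave 1.87 Å, which is 0.14 Å too short.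

Boron tells its own part of the story. The sum of the three oxygen-boron-oxygen angles at B6 goes from 329° in the starting form to 343° at the top of the barrier and to 360° in the final form. The oxygen that bridges boron and palladium follows. B6-O3 moves from 1.54 Å in the starting form to 1.47 Å at the top of the barrier and to 1.40 Å in the final form. The phosphine and the thienyl carbon complete the picture around the metal. Pd4-P2 runs from 2.27 Å through 2.32 Å at the top of the barrier to 2.39 Å. At the top of the barrier Pd4-C5 is 1.97 Å; it is 1.97 Å in the starting form and 1.98 Å in the final form. The potential was built to copy ωB97M-V in def2-TZVPD. At the top of the barrier the four atoms on Pd4 pair off, C1 across from P2 and O3 across from C5. Just this one step of the cycle was computed.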